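Which bonds have to be made and broken in `C/[N:9]=[CH:1]/[C:8](OC(F)(F)F)=[CH:5]\[O:2][SiH:7](C)C>>C[N:9](/[CH:1]=[C:8](/OC(F)(F)F)[CH:5]=[O:2])[SiH:7](C)C`? N9-Si7 forms and O2-Si7 breaks. The step drawn here, read from left to right, is a 1,5-shift of a silyl group from oxygen to nitrogen.

What are you looking at in the reactant? Read it from the nitrogen end. N9 carries a methyl group and is joined by a double bond to C1, a carbon with one hydrogen. C1 is bonded to C8, and C8 carries a trifluoromethoxy group through that group's oxygen. C8 is joined by a double bond to C5, which bears one hydrogen and the oxygen O2. O2 links C5 to the silicon Si7, and Si7 bears one hydrogen and two methyl groups. You therefore have an open chain of N9, C1, C8, C5 and O2, with the silyl group at the O2 end.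

And what is new in the product? The silyl group now stands on N9, whose three neighbours are Si7, C1 and the methyl carbon. N9-C1 drops to a single bond, C1-C8 rises to a double bond, C8-C5 drops to a single bond and C5-O2 rises to a double bond. C5 is now an aldehyde carbon.

Geometries from B3LYP-D3(BJ)/def2-SVP; on them electronic energies in the gas phase, barriers from the reactant at its lowest located minimum. This step's barrier reads 5.4 kcal/mol at B3LYP-D3(BJ)/def2-SVP and 6.6 kcal/mol at B3LYP-D3(BJ)/def2-TZVP, a move by +1.2 kcal/mol. Among the 38 steps of its class computed alike the median move is +1.2 kcal/mol; between +0.8 kcal/mol and +2.8 kcal/mol lie eight of ten: this step lies inside that span. A median move of +1.2 kcal/mol is less than the scatter around it: the allowance counts for more than the median; for a next step computed alike, put the B3LYP-D3(BJ)/def2-TZVP barrier at the B3LYP-D3(BJ)/def2-SVP barrier plus the class's median, allowance 1.6 kcal/mol: it held in eight of ten or more of these steps. Taken as it is, this step's barrier at B3LYP-D3(BJ)/def2-SVP misses the one at B3LYP-D3(BJ)/def2-TZVP by 1.2 kcal/mol; after the median is added the sum, 6.6 kcal/mol, stands 0.0 kcal/mol away, within the allowance. The 38 steps counted include this step.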